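Which bonds change in the step `C=C1C[CH2:7]C1.N=[C:5]=[NH:4]>>[H]/N=[C:5](/[NH2:4])[CH:7]1CC(=C)C1`, and how far apart do two kinds of calculation put its barrier? The steps classed with this one are steps that start from two molecules, taken from a public data set and computed anew; they share one pattern of bonds with it: a carbon-carbon bond forms, a hydrogen-nitrogen bond forms, a carbon-hydrogen bond breaks and a carbon-nitrogen double bond becomes a single bond. Of a structure only the changing bonds, and which of them have an atom in common, decide on membership; 10 non-hydrogen atoms is the largest member's size. C7 bears H7 and one further hydrogen, and a ring methylene group stands on either side of it. The molecule around it is methylenecyclobutane, a ring of four carbons of which one carries an exocyclic methylene group. That alkene carbon lies across the ring from C7. The partner is carbodiimide: its central carbon C5 carries no hydrogen and is doubly bonded to two nitrogens, N4 and one other, and each nitrogen bears one hydrogen. H7 leaves C7 and goes to N4, so C7-H7 breaks and N4-H7 forms. In the same step C7-C5 forms, and C5-N4 drops to a single bond. At the saddle point C7, H7, N4 and C5 form a ring of four atoms. The product is an amidine: C7 now bears C5 and one hydrogen, and N4 is an amino nitrogen carrying the former H7 and the hydrogen it started with. Geometries from B3LYP-D3(BJ)/def2-SVP; on them electronic energies in the gas phase, barriers from the separated molecules. Between B3LYP/def2-SVP and B3LYP-D3(BJ)/def2-SVP this step's barrier moves by -4.6 kcal/mol: from 74.2 kcal/mol to 69.6 kcal/mol. Its class, 76 steps computed alike, has a median of -4.4 kcal/mol for that change, with eight of ten from -6.0 kcal/mol to -3.3 kcal/mol: this step lies inside that span. A next step of this class computed alike: its barrier at B3LYP/def2-SVP plus the class's median, give or take 1.6 kcal/mol, is what to expect at B3LYP-D3(BJ)/def2-SVP: it held in eight of ten or more of these steps. With nothing added this step's barriers at B3LYP/def2-SVP and at B3LYP-D3(BJ)/def2-SVP lie 4.6 kcal/mol apart; the class's median added gives a sum of 69.8 kcal/mol, 0.2 kcal/mol away: within the allowance. The 76 steps counted include this step.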